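`COC(=O)C[C:6]#[N+:1][S-:7].O=C[CH:2]=[CH2:8]`

What does swapping the formyl group on C2 for a methylseleno group do to this cycloaddition?

Begin with what is drawn. One reactant is `COC(=O)C[C:6]#[N+:1][S-:7]`, with the chain C6, N1, S7, and an ester group one methylene away from C6. That ester group stays untouched between the members. The other reactant is `[CH2:8]=[CH:2]C=O` in the formyl member and `[CH2:8]=[CH:2][Se]C` in the methylseleno member. In both alkenes C8 is the bare methylene end and C2 bears the varied group. That group sits directly on an atom that gains a bond. C6-C8 forms, S7-C2 forms, and the two new bonds close a ring.

The forecaster reasoned that this dipole would react fastest with an alkene carrying a conjugating acceptor. The forecaster argued that the aldehyde group would pull the alkene's unoccupied orbital down. It thought that the selenium lone pair would push density into the double bond and raise that orbital. The forecaster expected the lower barrier for the formyl member and guessed a figure for the gap.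

For the energies, barriers are counted from the separated molecules; unless something else is named they are given in electronic energy, in the gas phase, at ωB97M-V/def2-TZVP//B3LYP-D3(BJ)/def2-SVP. The blind forecast that the formyl member would have the lower barrier holds: the barrier in electronic energy above the separated molecules at ωB97M-V/def2-TZVP//B3LYP-D3(BJ)/def2-SVP in the gas phase for the formyl member, 4.4 kcal/mol, is lower than that for the methylseleno member, 7.6 kcal/mol. As for the size of the difference, the blind forecast of 4.0 kcal/mol for the gap by which the formyl member would lie below the other, both barriers taken in electronic energy above the separated molecules at ωB97M-V/def2-TZVP//B3LYP-D3(BJ)/def2-SVP in the gas phase, came out 0.8 kcal/mol too large, which counts as a hit. In the calculation, the barrier in electronic energy above the separated molecules at ωB97M-V/def2-TZVP//B3LYP-D3(BJ)/def2-SVP in the gas phase of the methylseleno member lies 3.2 kcal/mol above that of the formyl member. The method used for the geometries gives a second pair of barriers, and the barrier in electronic energy above the separated molecules at B3LYP-D3(BJ)/def2-SVP in the gas phase for the methylseleno member, 0.8 kcal/mol, is higher than that for the formyl member, -2.6 kcal/mol.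

Now look at each member's transition state. The varied group stands on C2. The bond to ask about is then S7-C2. In the optimised structures, S7-C2 at the transition state of the formyl member, 2.86 Å, is shorter than that bond at the transition state of the methylseleno member, 3.01 Å. The other forming bond, C6-C8, ends on the carbon next to C2. At that bond, C6-C8 at the transition state of the methylseleno member, 2.16 Å, is shorter than that bond at the transition state of the formyl member, 2.22 Å.

How far each bond has come is a matter of bond orders, and bond orders are Wiberg bond orders in the IAO basis, at B3LYP-D3(BJ)/def2-SVP. The two members are about the same in the share of its change in bond order that C6-C8 has made and the share of its change in bond order that S7-C2 has made, all at the transition state. The transition state is early in both members. Turning to where the step ends, the reaction energy in electronic energy between the separate, relaxed molecules of the two sides at ωB97M-V/def2-TZVP//B3LYP-D3(BJ)/def2-SVP in the gas phase for the methylseleno member, -55.5 kcal/mol, is lower than that for the formyl member, -54.3 kcal/mol.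

How does the barrier go with the S7-C2 distance at the transition state in this pair?

In this pair the lower barrier in electronic energy above the separated molecules at ωB97M-V/def2-TZVP//B3LYP-D3(BJ)/def2-SVP in the gas phase goes with the shorter S7-C2 distance at the transition state.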